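`C[C:6]1=[C:7](C)[C@@H:5](F)[C:4]1=O>>C[C:6](/[C:7](C)=[CH:5]/F)=[C:4]=O`

`C[C:6]1=[C:7](C)[C@@H:5](Br)[C:4]1=O>>C[C:6](/[C:7](C)=[CH:5]/Br)=[C:4]=O`

Read from left to right, both reactions drawn here are of one class: each is an electrocyclic ring opening of a cyclobutenone to a vinylketene.

Both reactions start from one skeleton: a four-membered carbon ring with a ketone carbonyl at C4, a ring double bond between C6 and C7, a methyl group on each of C6 and C7, and a hydrogen on C5. In the fluoro member and the bromo member alike, the ring opens at one place: C4-C5 breaks. The drawing shows no new bond between atoms that start apart. In the same step, C4-C6 rises to a double bond, C7-C5 rises to a double bond, and C6-C7 drops to a single bond. One group is changed. C5 carries fluorine in the fluoro member and bromine in the bromo member, directly on an atom that loses a bond. Each product is an open-chain vinylketene, with C4 as the ketene carbon and the halogen still on C5.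

A barrier means, for both members, the height above the reactant at its lowest located minimum; which barrier is the lower is said only for gaps over 1.0 kcal/mol; the barriers are given in electronic energy, all of them at B3LYP-D3(BJ)/def2-SVP; the energies in both media rest on the geometries optimised in the gas phase.

In the gas phase one finds a barrier of 25.0 kcal/mol for the fluoro member and of 26.3 kcal/mol for the bromo member; the gap is 1.3 kcal/mol, and the lower barrier is the fluoro member's.

For the fluoro member the barrier in a conductor-like polarizable continuum model of acetonitrile is 26.9 kcal/mol, for the bromo member it is 28.1 kcal/mol, a gap of 1.2 kcal/mol with the fluoro member as the lower.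

The change from the gas phase to the conductor-like model of acetonitrile moves the fluoro member's barrier by +1.9 kcal/mol and the bromo member's by +1.8 kcal/mol: the gap (the bromo member's barrier less the fluoro member's) goes from +1.3 kcal/mol to +1.2 kcal/mol and so moves by 0.1 kcal/mol.

Taking the counted pairs of the class together, 350 pairs of 307 reactions, the sizes of the moves have these medians: 1.4 kcal/mol for a barrier, 0.4 kcal/mol for a gap; for eight of ten gaps the move is 0.7 kcal/mol or less; 237 of the pairs have a gap that is called in the gas phase: in the conductor-like model of acetonitrile the order is kept in 213 of these, turned round in none and too close to call in 24; this pair is among those counted.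

If a further pair of this class is in question, what the gap is in the gas phase serves as the estimate in the conductor-like model of acetonitrile, and eight of ten stay within 0.7 kcal/mol of that; a barrier by itself moves by 1.4 kcal/mol in the median, at least twice as far as a gap (0.4 kcal/mol); how true the continuum model is lies outside these numbers.

This pair's gap moves by 0.1 kcal/mol, within the allowance of 0.7 kcal/mol; the pair's order holds: the fluoro member has the lower barrier in the gas phase and in the conductor-like model of acetonitrile.

How often such an estimate holds was counted on some computed cases of the class; for further cases it may hold less often.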